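`COC(=O)CC[C@:3]1([Cl:5])[N:7]=[N:2]1`

Notes to self, so I can rebuild this one from the structures alone. No bond forms in this step as drawn. C3-N7 and C3-N2 are the two bonds that have to break, and both start at C3, so all of the drawn bond breaking is centred on that one carbon. The reaction as drawn: `COC(=O)CC[C@:3]1([Cl:5])[N:7]=[N:2]1>>COC(=O)CC[C:3][Cl:5].[N:7]#[N:2]`. The step drawn here, read from left to right, is a loss of dinitrogen from a diazirine to a carbene.

Reading the left side: the molecule carries a three-membered ring made of one carbon and two nitrogens. N7 and N2 are joined by a double bond as drawn, and each is tied to C3. C3 has four single bonds, to Cl5, to the chain, to N7 and to N2. The chain is two methylene groups ending in a methyl ester. Neither nitrogen carries anything but C3 and the other nitrogen.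

Reading the right side: there are now two species where the left side has one. C3 has two bonds, to Cl5 and to the chain. N7 and N2 stand apart as their own molecule, drawn with a triple bond between them. The ester group is drawn alike on both sides.

Conventions for everything below: barriers are counted from the minimum at the reactant end of the path; unless something else is named they are given in electronic energy, in the gas phase, at B3LYP-D3(BJ)/def2-SVP. The bond orders are of Wiberg's kind, in the IAO basis. The path has a single stage.

The atoms to watch are C3, N7 and N2: at 4% of the stretch of the path in which the bonds change the electronic energy at B3LYP-D3(BJ)/def2-SVP in the gas phase is 15.8 kcal/mol above the minimum at the reactant end of the path, with C3-N7 at 1.51 Å (bond order 0.93), C3-N2 at 1.66 Å (0.86).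

Where does the transition state lie, both in the bond-order change of C3-N7 and C3-N2 and in its position on the path? The two breaking bonds have made 40% of their change in bond order at the transition state, on average: by that measure (under 40% early, over 60% late) it is central; where it lies on the way, in per cent of the stretch, is another measure. The transition state comes at 35% of the stretch of the path in which the bonds change.

And how high is it? In the calculation the climb comes out as a barrier of 33.6 kcal/mol in electronic energy above the minimum at the reactant end of the path at B3LYP-D3(BJ)/def2-SVP in the gas phase. Beside it stands a barrier of 34.2 kcal/mol in electronic energy above the minimum at the reactant end of the path at ωB97M-V/def2-TZVP//B3LYP-D3(BJ)/def2-SVP in the gas phase.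

Then back to C3, N7 and N2: at 50% of the stretch of the path in which the bonds change the electronic energy at B3LYP-D3(BJ)/def2-SVP in the gas phase is 30.6 kcal/mol above the minimum at the reactant end of the path, with C3-N7 at 1.93 Å (bond order 0.41), C3-N2 at 2.24 Å (0.31). At 50% of that stretch the path is not yet at its end: the energy there lies 19.4 kcal/mol above the minimum at the product end of the path. The calculation gives a reaction energy of 11.2 kcal/mol in electronic energy between the minima at the two ends of the path at B3LYP-D3(BJ)/def2-SVP in the gas phase.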